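Start at the reacting atoms of `O=[C:1]([CH:8]=[N+:3]=[N-:9])[CH2:6]Cc1cccc(F)c1>>[N:9]#[N:3].O=[C:1]=[CH:8][CH2:6]Cc1cccc(F)c1`: C1 is a carbonyl carbon, C8 beside it carries the diazo group and one hydrogen, and C6 on the other side of C1 is a methylene carbon.

The step drawn here, read from left to right, is a Wolff rearrangement.

The reactant side is one molecule, a diazo ketone. C1 has a double bond to its oxygen and two carbon neighbours, C8 and C6. The diazo unit runs from C8 through N3 to N9, drawn with two double bonds, with a formal plus on N3 and a formal minus on N9. C6 is joined to a second methylene carbon, and that carbon holds a benzene ring with a fluorine meta to the chain.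

The product side is two neutral molecules. One is dinitrogen, N3 and N9 joined by a triple bond, where the diazo unit had them joined by a double bond. The other is a ketene, with C1 double-bonded to the oxygen and to C8. One new bond appears: C6-C8 forms. Two are gone: C6-C1 breaks and C8-N3 breaks. C1-C8, single in the reactant, rises to a double bond. In the ketene, C8 carries C6 and one hydrogen, and C1 has C8 as its one carbon neighbour.

The two levels differ in how the energy is computed, not in the structures: the geometries are those of B3LYP-D3(BJ)/def2-SVP; reaction energies are differences between the separate, relaxed molecules of the two sides; all energies are electronic energies in the gas phase.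

This step's reaction energy is -20.8 kcal/mol at B3LYP-D3(BJ)/def2-SVP and -32.1 kcal/mol at ωB97M-V/def2-TZVP: a shift of -11.3 kcal/mol.

Within the class, over 110 counted steps, shifts run from -12.1 kcal/mol to -10.9 kcal/mol in eight cases of ten, with a median of -11.2 kcal/mol; this step is among those counted and lies inside that span.

For a further step in this class, the reaction energy at ωB97M-V/def2-TZVP is estimated as the one at B3LYP-D3(BJ)/def2-SVP less 11.2 kcal/mol, give or take 0.9 kcal/mol, that span's farthest reach from its median; the margin is on the shift between the two levels alone, not on how accurate either level is.

Worked on this step, -20.8 kcal/mol less 11.2 kcal/mol makes -32.0 kcal/mol; the calculation at ωB97M-V/def2-TZVP has -32.1 kcal/mol, 0.1 kcal/mol away, inside the margin.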